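The bonds to be made and broken are read off the reaction as drawn, `C/[C:4](=[CH:3]/[C:9](C(F)(F)F)=[O:5])[O:1][C:7](=O)c1ccco1>>C[C:4](/[CH:3]=[C:9](/C(F)(F)F)[O:5][C:7](=O)c1ccco1)=[O:1]`: O5-C7 forms and O1-C7 breaks, and the acyl carbon C7 passes from one oxygen to the other. The step drawn here, read from left to right, is a 1,5-shift of an acyl group between the two oxygens of an enol ester of a 1,3-dicarbonyl compound. The reactant `C/[C:4](=[CH:3]/[C:9](=[O:5])C(F)(F)F)[O:1][C:7](=O)c1ccco1` is an enol ester. Its enol carbon C4 carries a methyl group, the ester oxygen O1 and a double bond to C3. C3 bears one hydrogen and links C4 to C9, the carbon of a ketone group; O5 is the oxygen of that ketone, and the other substituent on C9 is a trifluoromethyl group. As drawn, O1 and C9 stand on the same side of the C3-C4 double bond. C7 holds, besides O1, a carbonyl oxygen and a furan ring. That five-membered ring is attached through the ring carbon next to the ring oxygen. The three carbons C4, C3 and C9 connect the two oxygens O1 and O5, and the remaining changes lie along this chain: C4-O1 rises to a double bond, C3-C4 drops to a single bond, C9-C3 rises to a double bond and O5-C9 drops to a single bond. The product `C[C:4](=[O:1])/[CH:3]=[C:9](\[O:5][C:7](=O)c1ccco1)C(F)(F)F` is again an enol ester, now with C9 as its enol carbon, bearing the trifluoromethyl group and the acylated oxygen O5. C4 has become the carbon of a methyl ketone. As drawn, O5 and C4 stand on the same side of the new C9-C3 double bond. Counted from the reactant at its lowest located minimum: electronic energies, gas phase, geometries from B3LYP-D3(BJ)/def2-SVP throughout. The barrier of this step: 16.3 kcal/mol at B3LYP-D3(BJ)/def2-SVP; 18.3 kcal/mol at ωB97M-V/def2-TZVP; the move, +2.0 kcal/mol. Of its class 160 steps are computed alike: for them that move has a median of +1.8 kcal/mol, and eight of ten lie between +1.0 kcal/mol and +2.9 kcal/mol: this step lies inside that span. In eight of ten or more of these steps the class's median, added to the barrier at B3LYP-D3(BJ)/def2-SVP, gave the barrier at ωB97M-V/def2-TZVP to within 1.1 kcal/mol: on a next step of the class computed alike allow for that much. For this step too the sum came within the allowance: 18.1 kcal/mol, 0.2 kcal/mol from its barrier at ωB97M-V/def2-TZVP.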